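`O=[C:5]1[CH2:3][C@:7](c2ccc(Br)cc2)(C(F)(F)F)[O:2]1`

How does this four-membered lactone fall apart, and how high is the climb?

Let us begin with the groups. C7 carries an aryl ring with a bromine on it and a trifluoromethyl group, and it is bonded to the ring oxygen O2. C5 carries the carbonyl oxygen and is bonded to O2 as well. C3 is a methylene carbon between C5 and C7. The lactone ring has four atoms. The reaction as drawn is `O=[C:5]1[CH2:3][C@:7](c2ccc(Br)cc2)(C(F)(F)F)[O:2]1>>O=[C:5]=[CH2:3].FC(F)(F)[C:7](c1ccc(Br)cc1)=[O:2]`. The step drawn here, read from left to right, is a [2+2] cycloreversion of a beta-lactone to a ketene and a carbonyl compound. Reading the two sides, C3-C7 and O2-C5 break, while C3-C5 and C7-O2 each rise to a double bond.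

From these structures one would expect C3-C7 to be the softer of the two breaking bonds. The forecaster reasoned that stretching it would leave C3 enolate-like, with the charge taken up by the carbonyl on C5. It thought C7 would become a cation stabilized by O2 and the aryl ring. The trifluoromethyl group should work against that cation, but the oxygen and the ring should still outweigh it. Stretching O2-C5 would instead put an alkoxide on O2 and an acylium on C5, which the forecaster judged less comfortable. The forecaster concluded that C3-C7 would change before O2-C5. It pictured a path in two stages, with carbon-carbon stretching and then carbon-oxygen breaking. Two sigma bonds would be given up for two pi bonds, one of them in a weak ketene, and the ketone would carry a destabilizing trifluoromethyl group. The forecaster inferred that the step should be endothermic and that the transition state should be late. The forecaster guessed a value for the barrier as well.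

Now the calculation. Barriers are counted from the minimum at the reactant end of the path; unless something else is named they are given in electronic energy, in the gas phase, at B3LYP-D3(BJ)/def2-SVP. Bond orders are Wiberg bond orders in the IAO basis. Take the ring bonds C3-C7 and O2-C5: 1% into the stretch of the path in which the bonds change, the electronic energy at B3LYP-D3(BJ)/def2-SVP in the gas phase stands at 16.1 kcal/mol above the minimum at the reactant end of the path; C3-C7 is 1.59 Å long (bond order 0.93), O2-C5 is 1.41 Å long (0.95).

Where does the transition state lie?

The transition state lies at 62% of the stretch of the path in which the bonds change. The blind forecast that the transition state would be late holds: judged by how far the bond changes have come, the transition state is late. The climb to this transition state comes out as a 52.6 kcal/mol barrier in electronic energy above the minimum at the reactant end of the path at B3LYP-D3(BJ)/def2-SVP in the gas phase. Beside it, the calculation places a 58.8 kcal/mol barrier in electronic energy above the minimum at the reactant end of the path at ωB97M-V/def2-TZVP//B3LYP-D3(BJ)/def2-SVP in the gas phase. For the height itself, the blind forecast of 44.0 kcal/mol for the barrier in electronic energy above the minimum at the reactant end of the path at B3LYP-D3(BJ)/def2-SVP in the gas phase was 8.6 kcal/mol too low.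

Do C3-C7 and O2-C5 change together or one after the other?

C3-C7 is half changed at 52% of the stretch of the path in which the bonds change, and O2-C5 is half changed at 57% of that stretch. The blind forecast that C3-C7 would change before O2-C5 along the path stays open: the calculation does not settle it. As for the shape of the profile, the forecast that the path would run in two stages does not hold: the path has a single stage.

Read C3-C7 and O2-C5 once more: 75% into the stretch of the path in which the bonds change, the electronic energy at B3LYP-D3(BJ)/def2-SVP in the gas phase stands at 49.1 kcal/mol above the minimum at the reactant end of the path; C3-C7 is 2.36 Å long (bond order 0.17), O2-C5 is 1.97 Å long (0.23). At 75% of that stretch the path is not yet at its end: the energy there lies 24.5 kcal/mol above the minimum at the product end of the path. The calculation gives a reaction energy of 24.6 kcal/mol in electronic energy between the minima at the two ends of the path at B3LYP-D3(BJ)/def2-SVP in the gas phase.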